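`COC(=O)[C:7](/[CH:8]=[N:1]/C1CC1)=[N+:5]=[N-:4]`

Which bonds have to be made and broken among N1, N4, N5, C7 and C8 in `COC(=O)[C:7](/[CH:8]=[N:1]/C1CC1)=[N+:5]=[N-:4]>>COC(=O)[c:7]1[cH:8][n:1](C2CC2)[n:4][n:5]1`? As drawn, from left to right, this step is a ring closure of an alpha-diazoimine to a 1,2,3-triazole. The reactant is an open chain of five reacting atoms, running N4, N5, C7, C8, N1 along the drawing. N4 is the terminal nitrogen of the diazo group and carries the formal negative charge. N5, the inner nitrogen, carries the formal positive charge and is double-bonded to both N4 and C7. C7 is the diazo carbon: besides N5, it holds C8 and the methyl ester group, joined through the carbonyl carbon of the ester. C8 is the imine carbon, which bears one hydrogen and is double-bonded to N1. N1 is the imine nitrogen and bears the cyclopropyl group, a three-membered carbon ring that stays as drawn. The two ends of the chain are N4 and N1, and these are the atoms that have to meet. N1-N4 forms, the one new bond of the step. No bond has to be broken outright: every link of the chain stays in place, N5-N4 among them. Written with alternating single and double bonds, the product shows three changes along the chain: C8-C7 rises to a double bond, N5-C7 drops to a single bond and N1-C8 drops to a single bond. The product is a five-membered ring of three adjacent nitrogens and two carbons, with the formal charges gone; N1 now bears the cyclopropyl group and two ring bonds, C7 the ester group and C8 its hydrogen. The geometries come from B3LYP-D3(BJ)/def2-SVP; the barriers, electronic energies in the gas phase, count from the reactant at its lowest located minimum. This step's barrier reads 12.8 kcal/mol at M06-2X/def2-TZVP and 10.2 kcal/mol at ωB97M-V/def2-TZVP, a move by -2.6 kcal/mol. Its class, 65 steps computed alike, has a median of -2.4 kcal/mol for that change, with eight of ten from -3.0 kcal/mol to -1.9 kcal/mol: this step lies inside that span. What to allow for on a next step of this class computed alike: 0.6 kcal/mol around the barrier at M06-2X/def2-TZVP with the class's median added, as in eight of ten or more of these steps. For this step too the sum came within the allowance: 10.4 kcal/mol, 0.2 kcal/mol from its barrier at ωB97M-V/def2-TZVP; without the median added the miss is 2.6 kcal/mol; this step is one of the 65 steps counted.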